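`COC(=O)[C:5]1([Se@@:2](C)=[O:9])CC[CH2:7]1`

Five atoms make up the ring in which the bonds change: C5, Se2, O9, H7 and C7. The reaction as drawn is `COC(=O)[C:5]1([Se@@:2](C)=[O:9])CC[CH2:7]1>>COC(=O)[C:5]1=[CH:7]CC1.C[Se:2][OH:9]`. The step drawn here, read from left to right, is a selenoxide syn elimination.

Read the drawing before trusting anything else. C5 belongs to a four-membered carbon ring and carries the ester group and Se2. Se2 carries a methyl group and O9. C7 is the ring neighbour of C5 and holds H7. The two sides of the arrow settle which bonds are involved: H7-O9 forms, while H7-C7 and C5-Se2 break. In `COC(=O)[C:5]1=[CH:7]CC1`, which keeps the four-membered ring and the ester group, C7-C5 rises to a double bond. In `C[Se:2][OH:9]`, Se2-O9 drops to a single bond and O9 carries the former H7.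

The drawing leaves the rest open, and a sceptic should ask about it. Where on the path does the transition state lie? How high is the climb? Do the two bonds to H7 change one after the other, or as a pair?

Any number needs its terms stated. Energies are given in electronic energy at B3LYP-D3(BJ)/def2-SVP in the gas phase and a barrier is counted from the minimum at the reactant end of the path, unless something else is named. In the same way, by bond order is meant the Wiberg bond order in the IAO basis, by charge the IAO charge.

Take H7 and O9, and with them the bond C5-Se2. How far apart are H7 and O9 on the way up? 24% of the way along the stretch of the path in which the bonds change, the electronic energy at B3LYP-D3(BJ)/def2-SVP in the gas phase lies 8.4 kcal/mol above the minimum at the reactant end of the path; H7-O9 measures 1.88 Å (bond order 0.07), H7-C7 measures 1.11 Å (0.86), C5-Se2 measures 2.35 Å (0.61).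

Where does the transition state lie on this stretch? The transition state comes at 57% of the stretch of the path in which the bonds change. How high does it stand? The calculation gives a 17.4 kcal/mol barrier above the minimum at the reactant end of the path, in electronic energy at B3LYP-D3(BJ)/def2-SVP in the gas phase. Beside it stands a 27.1 kcal/mol barrier above the minimum at the reactant end of the path, in electronic energy at ωB97M-V/def2-TZVP//B3LYP-D3(BJ)/def2-SVP in the gas phase.

Do H7-C7 and H7-O9 change one after the other, or as a pair? Along the path H7-C7 and H7-O9 change together. At the saddle point, is either of the two ahead? H7-C7 and H7-O9 are about equally far along at the transition state. And all three forming and breaking bonds: how much of their change in bond order is done there? The three forming and breaking bonds have made 49% of their change in bond order at the transition state, on average: by that measure (under 40% early, over 60% late) it is central; where it lies on the way, in per cent of the stretch, is another measure. Where is each of them half changed? H7-O9 is half changed at 58% of the stretch of the path in which the bonds change, H7-C7 is half changed at 58% of that stretch, and C5-Se2 is half changed at 55% of that stretch. Along the path the bonds change in one stage.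

Past the saddle point, what remains of H7-C7 and C5-Se2? 97% of the way along the stretch of the path in which the bonds change, the electronic energy at B3LYP-D3(BJ)/def2-SVP in the gas phase lies 2.2 kcal/mol above the minimum at the reactant end of the path; H7-O9 measures 0.99 Å (bond order 0.80), H7-C7 measures 1.89 Å (0.07), C5-Se2 measures 2.87 Å (0.07).

The point at 97% of that stretch is not the path's end: its energy stands 5.5 kcal/mol above the minimum at the product end of the path. In the calculation the step has a -3.3 kcal/mol reaction energy between the minima at the two ends of the path, in electronic energy at B3LYP-D3(BJ)/def2-SVP in the gas phase.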